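What can be read off the drawing before anything is computed? The azide `C=C[N:9]=[N+:8]=[N-:7]` has three nitrogens in a row: N9 carries the vinyl group, N8 stands in the middle, and N7 is the terminal nitrogen with no substituent. The ketone `CCC(=O)/[CH:1]=[CH:3]\C` has a double bond between C1 and C3. C1 carries the propanoyl group, and C3 carries the methyl group. Each end of the azide can meet each end of that double bond, and two pairings can be drawn.

One branch is `C=C[N:9]=[N+:8]=[N-:7].CCC(=O)/[CH:1]=[CH:3]\C>>C=C[N:9]1[N:8]=[N:7][C@H:1](C(=O)CC)[C@@H:3]1C`. In this branch N9-C3 and N7-C1 form, which puts the propanoyl-bearing carbon at the terminal nitrogen, and the product is `C=C[N:9]1[N:8]=[N:7][C@H:1](C(=O)CC)[C@@H:3]1C`. The other branch swaps the pairing: N9-C1 and N7-C3 form, the propanoyl-bearing carbon lands at the substituted nitrogen, and the product is `C=C[N:9]1[N:8]=[N:7][C@H:3](C)[C@@H:1]1C(=O)CC`. Each branch forms two bonds. In each, the bond between C1 and C3 drops to a single bond, and N9-N8 drops to a single bond. Each product holds a ring of five atoms.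

What would a forecaster working from the structures alone say? The forecaster reasoned that the azide would act as the electron-rich partner. It reasoned that the carbonyl next to the alkene would make the alkene the electron-poor partner. The forecaster mistakenly thought that the filled orbital of the azide would be concentrated on N7, whereas in an azide the larger lobe is on the substituted nitrogen, here N9. It expected the empty orbital of the ketone to have its largest lobe on C3. From that mistaken picture of the azide, the forecaster reasoned that matching large lobe with large lobe would favour N7-C3 and N9-C1. The forecaster expected that the propanoyl-bearing carbon at substituted nitrogen path would have the lower barrier, and it guessed a size for the gap by which that path would lie below the other.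

Here the level is ωB97M-V/def2-TZVP//B3LYP-D3(BJ)/def2-SVP in the gas phase, energies are told in electronic energy and a barrier is measured from the separated molecules, save where something else is named. Now the sequence of the two paths: the blind forecast that the propanoyl-bearing carbon at substituted nitrogen path would have the lower barrier does not hold: the barrier in electronic energy above the separated molecules at ωB97M-V/def2-TZVP//B3LYP-D3(BJ)/def2-SVP in the gas phase on the propanoyl-bearing carbon at terminal nitrogen path, 17.0 kcal/mol, is lower than that on the propanoyl-bearing carbon at substituted nitrogen path, 19.8 kcal/mol. The blind forecast of 2.5 kcal/mol for the gap by which the propanoyl-bearing carbon at substituted nitrogen path would lie below the other, both barriers taken in electronic energy above the separated molecules at ωB97M-V/def2-TZVP//B3LYP-D3(BJ)/def2-SVP in the gas phase, came out 5.3 kcal/mol too large.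

A pair of barriers says nothing yet about what the two saddle points look like. The computed saddle point of each path has its reacting atoms in a ring of five atoms, and in each the ketone's carbonyl group is s-cis to the reacting double bond beside it. What has to be known next is how far the new bonds have come. The bond orders are of Wiberg's kind, in the IAO basis and the charges are IAO charges, at B3LYP-D3(BJ)/def2-SVP. On the position along the path, the transition state is early in both paths. How far has each new bond come on each path? N9-C3 has made 37% of its change in bond order at the transition state of the propanoyl-bearing carbon at terminal nitrogen path, and N7-C1 has made 34% of its change in bond order. Is that a real difference between the two bonds? N9-C3 and N7-C1 are about equally far along at the transition state of the propanoyl-bearing carbon at terminal nitrogen path. On the other path the bonds to check are N9-C1 and N7-C3. N9-C1 has made 31% of its change in bond order at the transition state of the propanoyl-bearing carbon at substituted nitrogen path, and N7-C3 has made 46% of its change in bond order.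

What about the electrons? The ends of the azide come up for inspection now. The two paths are about the same in the charge on N9 and the charge on N7, all at the transition state. That leaves the two carbons of the former double bond, C1 and C3. The path with N7-C1 has C1 with a charge of -0.22 e at the transition state of the propanoyl-bearing carbon at terminal nitrogen path and C3 with a charge of -0.03 e. The path with N7-C3 has C1 with a charge of -0.16 e at the transition state of the propanoyl-bearing carbon at substituted nitrogen path and C3 with a charge of -0.08 e.

With the saddle points described, what stands between the two paths as a whole? The propanoyl-bearing carbon at terminal nitrogen path is favoured over the propanoyl-bearing carbon at substituted nitrogen path, of the paths computed. The gap itself remains to be stated: the barrier in electronic energy above the separated molecules at ωB97M-V/def2-TZVP//B3LYP-D3(BJ)/def2-SVP in the gas phase of the propanoyl-bearing carbon at substituted nitrogen path lies 2.8 kcal/mol above that of the propanoyl-bearing carbon at terminal nitrogen path.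

Where do the two products end up? The reaction energy in electronic energy between the separate, relaxed molecules of the two sides at ωB97M-V/def2-TZVP//B3LYP-D3(BJ)/def2-SVP in the gas phase on the propanoyl-bearing carbon at terminal nitrogen path, -31.4 kcal/mol, is higher than that on the propanoyl-bearing carbon at substituted nitrogen path, -33.4 kcal/mol.

One question of method remains: how do the two barriers stand when the energies come from the method that supplied the geometries? The barrier in electronic energy above the separated molecules at B3LYP-D3(BJ)/def2-SVP in the gas phase on the propanoyl-bearing carbon at terminal nitrogen path, 11.0 kcal/mol, is lower than that on the propanoyl-bearing carbon at substituted nitrogen path, 13.7 kcal/mol.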